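`C/[N:4]=[N+:2](/C)[O-:5].C[C:1]#[C:7]C`

Methyl groups are the only substituents in this pair: one on N4 and one on N2 of `C/[N:4]=[N+:2](/C)[O-:5]`, and one on each of C1 and C7 of `C[C:1]#[C:7]C`. O5 carries no group at all and is joined to N2 alone. N2 has three neighbours, namely N4, O5 and its methyl group, and it bears the formal plus charge, while O5 bears the formal minus charge. N4 has two neighbours, its methyl group and N2, and a double bond joins it to N2. The alkyne is symmetric, with C1 and C7 alike as drawn, so the drawing looks the same whichever alkyne carbon meets which end of the other partner. That other partner has two different ends, with N4 at one end of the chain through N2 and O5 at the other.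

The whole change as drawn is `C/[N:4]=[N+:2](/C)[O-:5].C[C:1]#[C:7]C>>C[N:4]1[N:2](C)[O:5][C:7](C)=[C:1]1C`. The ring closes by joining the two ends of that chain to the two alkyne carbons: N4 to C1, and O5 to C7. The product has a ring of five atoms, running N4, N2, O5, C7, C1 and back to N4. Both formal charges are gone in the drawn product. N2 now has three single bonds, to N4, O5 and its methyl group, and N4 has three as well, to N2, C1 and its methyl group. All four methyl groups stay on the atoms that carried them at the start. What remains to ask is how high the barrier to this ring closure is.

Each number in a solvent rests on single points at the gas-phase geometries, in electronic energy at B3LYP-D3(BJ)/def2-SVP, and is set against the gas phase; the barrier is counted from the complex of the two partners; up to 0.5 kcal/mol counts as about the same. At the saddle point the reacting atoms N4, N2, O5, C7 and C1 form a ring of five atoms. For reaching that saddle point the calculation finds a barrier of 32.0 kcal/mol in the gas phase. The conductor-like model raises the barrier by 1.4 kcal/mol in acetonitrile and raises it by 0.8 kcal/mol in toluene. SMD raises the barrier by 1.6 kcal/mol in acetonitrile and raises it by 1.0 kcal/mol in toluene. For each solvent the two continuum models, the conductor-like one and SMD, give barriers within 0.5 kcal/mol of each other. Charges are IAO charges. The labelled atoms are N4 and N2 of the nitrogen pair, O5 on N2, and the alkyne carbons C1 and C7: N4-C1 and O5-C7 form, N4-N2 drops to a single bond, C1-C7 drops to a double bond, and N2-O5 is drawn as a single bond on both sides. At the transition state the labelled atoms bear 0.32 e less charge, signs aside, than at the reactant end of the path. Take 100 steps computed alike whose labelled atoms bear over 0.10 e less charge, signs aside, at the transition state: acetonitrile in the conductor-like model lowers the barrier in 31 of them, leaves it about the same in 35 and raises it in 34; this step is among the 34 with the higher barrier; in SMD acetonitrile raises this step's barrier.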